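Which bonds have to be made and broken in `CC(=O)[N-:2][N+:7](C)=[CH2:5].CO/[CH:9]=[CH:4]/C>>CO[C@@H:9]1[CH2:5][N:7](C)[N:2](C(C)=O)[C@H:4]1C`?

The step drawn here, read from left to right, is a 1,3-dipolar cycloaddition of an azomethine imine to an alkene. Two bonds form, C5-C9 and N2-C4. None breaks outright: C5-N7 drops to a single bond, and C9-C4 drops to a single bond.

What does the azomethine imine bring? In `CC(=O)[N-:2][N+:7](C)=[CH2:5]` the three atoms C5, N7 and N2 form a chain. C5 is a methylene end, joined to N7 by a double bond. N7 carries the formal positive charge and a methyl group. N2 is joined to N7 by a single bond, and it carries the formal negative charge and an acetyl group. The molecule as a whole is neutral.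

What does the alkene bring? In `CO/[CH:9]=[CH:4]/C` the double bond lies between C9 and C4, and the methoxy group and the methyl group are drawn trans across it. C9 bears the methoxy group and one hydrogen; C4 bears the methyl group and one hydrogen.

Which atom goes to which? Each new bond joins one end of the three-atom chain to one carbon of the alkene: the methylene end C5 goes to C9, the carbon with the methoxy group, and N2 goes to C4, the carbon with the methyl group.

What is new in `CO[C@@H:9]1[CH2:5][N:7](C)[N:2](C(C)=O)[C@H:4]1C`? A five-membered ring of C9, C5, N7, N2 and C4 has closed, and no formal charges remain. C9 and C4 are now stereocentres, and the acetyl group, the methoxy group and both methyl groups stay outside the ring.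

Gas phase, electronic energies, barriers from the separated molecules; the geometries come from B3LYP-D3(BJ)/def2-SVP.

19.5 kcal/mol at B3LYP/def2-SVP, 9.7 kcal/mol at B3LYP-D3(BJ)/def2-SVP: this step's barrier moves by -9.8 kcal/mol between the two. Its class, 95 steps computed alike, has a median of -9.6 kcal/mol for that change, with eight of ten from -10.3 kcal/mol to -8.2 kcal/mol: this step lies inside that span. The barrier at B3LYP/def2-SVP with the class's median added came within 1.4 kcal/mol of the barrier at B3LYP-D3(BJ)/def2-SVP in eight of ten or more of these steps: allow for as much on a next step of the class. For this step the sum is 9.9 kcal/mol and the barrier at B3LYP-D3(BJ)/def2-SVP 9.7 kcal/mol: 0.2 kcal/mol apart, within the allowance.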